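Start with what is drawn. The reactant `C=C[C:3](=O)/[N:9]=[CH:8]/N` carries a vinyl group and a carbonyl oxygen on C3. C3 is tied through N9 to C8, and C8 bears an amino group and the hydrogen H8. The products are `C=C[CH:3]=O` and `N[C:8]#[N:9]`. To get there, C3-H8 forms, C8-H8 breaks and C3-N9 breaks. In the drawings C8-N9 goes from a double bond to a triple bond. The atoms C3, N9, C8 and H8 make up a ring of four atoms at the transition state.

What would one say from the drawings alone? The forecaster reasoned that a hydrogen passed round such a small ring should be costly. It thought that the new triple bond, the amino group on C8 and a carbonyl carbon ready to accept the hydrogen would soften the cost, and that the barrier would still stay high. On the sequence, the forecaster judged C3-N9 to be polarised and weaker than the bond from C8 to H8, so it expected C3-N9 to stretch ahead of C8-H8. The forecaster assumed that the products would lie above the reactant and that the hydrogen would finish its move at the end, so the transition state should be late. It pictured no intermediate on the way and expected one smooth stage.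

Now to the calculation, with two conventions stated up front. For the energies, what follows is electronic energy at B3LYP-D3(BJ)/def2-SVP in the gas phase wherever nothing else is named, with each barrier counted from the minimum at the reactant end of the path. For the bonding, bond orders are Wiberg bond orders in the IAO basis.

The place to look at the start of the stretch is the position of H8 relative to C3 and C8, and the length of the link from C3 to N9: at 1% of the stretch of the path in which the bonds change the electronic energy at B3LYP-D3(BJ)/def2-SVP in the gas phase is 37.9 kcal/mol above the minimum at the reactant end of the path, with C3-H8 at 2.10 Å (bond order 0.01), C8-H8 at 1.12 Å (0.89), C3-N9 at 1.50 Å (0.93).

Next comes the top of the path. Its location is plain: the transition state lies at 60% of the stretch of the path in which the bonds change. The climb to it comes out as a 93.1 kcal/mol barrier in electronic energy above the minimum at the reactant end of the path at B3LYP-D3(BJ)/def2-SVP in the gas phase. A single-point check on the same geometry returns a 92.4 kcal/mol barrier in electronic energy above the minimum at the reactant end of the path at ωB97M-V/def2-TZVP//B3LYP-D3(BJ)/def2-SVP in the gas phase. On the height, the blind forecast of 57.0 kcal/mol for the barrier in electronic energy above the minimum at the reactant end of the path at B3LYP-D3(BJ)/def2-SVP in the gas phase lies 36.1 kcal/mol under the calculated value.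

How do the three bonds stand against each other along the way? In the computed path C3-N9 reaches half of its change at 49% of the stretch of the path in which the bonds change, and C8-H8 reaches half of its change at 58% of that stretch. For the new bond, C3-H8 reaches half of its change at 62% of that stretch. At the top itself, at the transition state, C3-N9 is further along than C3-H8. As for the sequence, the blind forecast that C3-N9 would change before C8-H8 along the path has the halfway points leaning in its favour: they put C3-N9 ahead, though it does not lead by enough on every measure for a firm call.

Beyond the top, the thing to check is where H8 now sits and what remains between C3 and N9: at 75% of the stretch of the path in which the bonds change the electronic energy at B3LYP-D3(BJ)/def2-SVP in the gas phase is 80.7 kcal/mol above the minimum at the reactant end of the path, with C3-H8 at 1.18 Å (bond order 0.75), C8-H8 at 1.74 Å (0.08), C3-N9 at 2.02 Å (0.22).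

Regarding the position of the top, the blind forecast that the transition state would be late does not hold: judged by how far the bond changes have come, the transition state is central. The forecast that the path would run in one stage holds: the path has a single stage.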